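`CC(C)[B:1](C(C)C)[CH2:3][C:4](C)=[O:2]`

B1-O2 is the bond to form and B1-C3 the bond to break in `CC(C)[B:1](C(C)C)[CH2:3][C:4](C)=[O:2]>>CC(C)[B:1](C(C)C)[O:2][C:4](C)=[CH2:3]`.

As drawn, from left to right, this step is a 1,3-shift of boron from carbon to oxygen in an alpha-boryl ketone.

What is the starting molecule? It is `C[C:4](=[O:2])[CH2:3][B:1](C(C)C)C(C)C`, a ketone with a boron atom on one of its two carbon arms. The carbonyl carbon, C4, bears a methyl group and the methylene carbon C3, and it is joined to O2 by a double bond. C3 bears two hydrogens and links C4 to B1. B1 has three bonds: one to C3 and one to each of two isopropyl groups. The four labelled atoms form an open chain that runs B1, C3, C4, O2, with boron and oxygen at its two ends.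

What sits at the reacting atoms and takes no part in the change? The two isopropyl groups remain on B1 on both sides of the arrow. The methyl group remains on C4, and the two hydrogens remain on C3. No hydrogen changes its place. Neither molecule has a ring as drawn, and neither carries a formal charge.

Which bonds change beyond the two at boron? Two further bonds change in the same step. C3-C4 rises to a double bond. C4-O2 drops to a single bond.

What is new in the product? It is `[CH2:3]=[C:4](C)[O:2][B:1](C(C)C)C(C)C`, a boron enolate. Boron is now bonded to oxygen, O2 links B1 to C4, and C3 has become a methylene end, attached only to C4.

The geometries come from B3LYP-D3(BJ)/def2-SVP; the barriers, electronic energies in the gas phase, count from the reactant at its lowest located minimum. Between B3LYP-D3(BJ)/def2-SVP and B3LYP-D3(BJ)/def2-TZVP this step's barrier moves by +1.8 kcal/mol: from 9.0 kcal/mol to 10.8 kcal/mol. Over 50 steps of the class, computed alike, that change has a median of +1.4 kcal/mol; its middle eight tenths run from +0.7 kcal/mol to +1.7 kcal/mol: this step lies over the upper end of that span. The barrier at B3LYP-D3(BJ)/def2-SVP with the class's median added came within 0.7 kcal/mol of the barrier at B3LYP-D3(BJ)/def2-TZVP in eight of ten or more of these steps: allow for as much on a next step of the class. This step's own sum, 10.4 kcal/mol, misses its barrier at B3LYP-D3(BJ)/def2-TZVP by 0.4 kcal/mol: within the allowance; the allowance is the longer of the span's two sides, so a step beyond the span's nearer end can still lie within the allowance; with nothing added the two barriers lie 1.8 kcal/mol apart; this step is one of the 50 steps counted.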